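`Clc1ccccc1[CH2:3][C:9][Cl:6]`

The bond to be made is H3-C9 and the bond to be broken is H3-C3, in the reaction `Clc1ccccc1[CH2:3][C:9][Cl:6]>>Clc1ccccc1/[CH:3]=[CH:9]\[Cl:6]`. The step drawn here, read from left to right, is a 1,2-shift of hydrogen in a singlet carbene. The reactant is a neutral molecule built on a benzene ring with two neighbouring substituents: a chlorine atom on one ring carbon and a two-carbon side chain on the adjacent ring carbon. That chain holds every labelled atom. Its inner carbon, C3, is a methylene carbon, bonded to the ring, to C9, to H3 and to a second hydrogen that carries no label. Its outer carbon, C9, is the carbene centre: as drawn, it has two neighbours, C3 and Cl6, and it bears no hydrogen. H3 is the atom that changes partners. It leaves C3 and attaches to C9, and these two carbons are already bonded to each other in the reactant. The ring, its chlorine atom and the unnamed hydrogen on C3 take no part in the changes of bonding as drawn. Cl6 is attached to C9 on both sides of the arrow, by a bond drawn single in each structure. Reactant and product contain the same atoms, eight carbon, six hydrogen and two chlorine, and one molecule gives one molecule. In the product C3-C9 rises to a double bond and H3-C9 is the new bond to hydrogen; C3 now bears the ring and one hydrogen, C9 bears the former H3 and Cl6, and as drawn Cl6 and the ring stand cis across the double bond. Counted from the reactant at its lowest located minimum; in this class one molecule passes through the saddle point; all at B3LYP-D3(BJ)/def2-SVP in the gas phase, the geometries and harmonic frequencies too. Zero-point energy is what a molecule's vibrations keep at absolute zero; a barrier takes in its change from starting point to saddle point. In electronic energy 11.5 kcal/mol, with zero-point energy 9.6 kcal/mol: this reaction's correction comes to -1.9 kcal/mol. Four in five of 117 counted reactions of the class show a correction from -2.6 kcal/mol to -1.6 kcal/mol, median -2.0 kcal/mol. Among these reactions a correction of -2.0 kcal/mol brought the electronic barrier to the one with zero-point energy, within a margin of 0.6 kcal/mol, in at least four cases in five. For this reaction the median correction gives 9.5 kcal/mol, the computed barrier 9.6 kcal/mol: a gap of 0.1 kcal/mol, inside the margin.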